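Reading `C[C:3](=O)[OH:8].O[CH:9]=[CH2:2]>>C[C:3](=O)[C@@H:9](O)[CH2:2][OH:8]` off the drawing: C3 carries a methyl group and a carbonyl oxygen next to its hydroxyl oxygen O8, and C9 carries a hydroxyl group and one hydrogen next to the methylene end C2. In this step a carbon-carbon bond forms, a carbon-oxygen bond forms, a carbon-oxygen bond breaks and a carbon-carbon double bond becomes a single bond; the steps of its class, steps that start from two molecules, taken from a public data set and computed anew, all share this pattern of bonds between the same elements. Membership goes by the changing bonds and by which of them share an atom, not by what else the molecules bear; the largest member has 10 non-hydrogen atoms. Note to self on who is who: the left molecule is acetic acid, with C3 as its carboxyl carbon. The right one is vinyl alcohol, an enol, with its double bond between C9 and C2. C3-O8 breaks, which takes the hydroxyl group off the acid carbon as a unit, its hydrogen still on O8. C3-C9 forms, joining the acid carbon to the enol carbon that bears the hydroxyl group. O8-C2 forms, putting that same oxygen on the methylene end. C9-C2 drops to a single bond. At the saddle point C3, O8, C2 and C9 make up a ring of four atoms. New in the product: C3 is now a ketone carbon, C9 is a stereocentre bearing the acetyl group, and C2 is an alcohol carbon bearing O8. Gas phase, electronic energies, barriers from the separated molecules; the geometries come from B3LYP-D3(BJ)/def2-SVP. Between M06-2X/def2-TZVP and ωB97M-V/def2-TZVP this step's barrier moves by -2.1 kcal/mol: from 69.4 kcal/mol to 67.3 kcal/mol. Over 179 steps of the class, computed alike, that change has a median of -2.8 kcal/mol; its middle eight tenths run from -4.1 kcal/mol to -1.7 kcal/mol: this step lies inside that span. For a next step computed alike expect the barrier at ωB97M-V/def2-TZVP within 1.3 kcal/mol of its barrier at M06-2X/def2-TZVP plus the class's median: in the class itself that held for eight of ten or more of the steps. This step's own barriers, 69.4 kcal/mol at M06-2X/def2-TZVP and 67.3 kcal/mol at ωB97M-V/def2-TZVP, differ by 2.1 kcal/mol; adding the median gives 66.6 kcal/mol and leaves 0.7 kcal/mol: within the allowance. This step is itself among the 179 steps counted.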